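`C[N+:8](=[CH2:3])[CH2-:2].C[C:9]#[C:1]c1cccc(C#N)c1`

Trust nothing here but the drawing. In one molecule, N8 carries a methyl group and stands between two methylene carbons, C3 and C2. It is drawn with a double bond to C3 and a single bond to C2, with a formal plus charge on N8 and a formal minus charge on C2. In the other molecule, a triple bond joins C9 and C1. C9 carries a methyl group, and C1 carries a benzene ring with a cyano group in the meta position. The whole reaction as drawn is `C[N+:8](=[CH2:3])[CH2-:2].C[C:9]#[C:1]c1cccc(C#N)c1>>C[N:8]1[CH2:3][C:9](C)=[C:1](c2cccc(C#N)c2)[CH2:2]1`.

The step drawn here, read from left to right, is a 1,3-dipolar cycloaddition of an azomethine ylide to an alkyne.

Now read the labels across the arrow. C3-C9 and C2-C1 are new bonds, so two bonds form and a ring closes through N8, C3, C9, C1 and C2. Each new bond joins a methylene carbon of the first molecule to a triple-bonded carbon of the second. C3-N8 drops to a single bond. C9-C1 is drawn triple on the left and double on the right. The drawn product holds a five-membered ring of one nitrogen and four carbons, and it carries no formal charge. The methyl group on N8, the methyl group on C9 and the ring on C1 all stay where they were drawn, and the cyano group is drawn alike on both sides.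

Distances and energies lie beyond the drawing, and they need a convention. The setting, unless another is named: electronic energy, B3LYP-D3(BJ)/def2-SVP, the gas phase, with a barrier measured from the complex of the two partners. The bond orders are of Wiberg's kind, in the IAO basis.

Start with the atoms that must meet. How far does C3 stand from C9, and C2 from C1? At 2% of the stretch of the path in which the bonds change, the electronic energy at B3LYP-D3(BJ)/def2-SVP in the gas phase is 2.6 kcal/mol above the complex of the two partners, with C3-C9 at 2.83 Å (bond order 0.07), C2-C1 at 2.92 Å (0.04).

Where does the transition state lie? The transition state is reached at 28% of the stretch of the path in which the bonds change.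

By bond order, how much of their change have the two forming bonds made at that saddle point? The two forming bonds have made 18% of their change in bond order at the transition state, on average: by that measure (under 40% early, over 60% late) it is early; where it lies on the way, in per cent of the stretch, is another measure.

And how high does it stand? The calculation finds a barrier of 4.0 kcal/mol at B3LYP-D3(BJ)/def2-SVP in the gas phase, in electronic energy, above the complex of the two partners, and beside it a barrier of 5.1 kcal/mol at ωB97M-V/def2-TZVP//B3LYP-D3(BJ)/def2-SVP in the gas phase, in electronic energy, above the complex of the two partners.

The path runs in one stage.

Look again at C3 and C9, and at C2 and C1: what separates them on the far side of the transition state? At 75% of the stretch of the path in which the bonds change, the electronic energy at B3LYP-D3(BJ)/def2-SVP in the gas phase is 27.6 kcal/mol below the complex of the two partners, with C3-C9 at 1.69 Å (bond order 0.87), C2-C1 at 2.06 Å (0.67).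

At 75% of that stretch the path is not yet at its end: the energy there lies 46.0 kcal/mol above the minimum at the product end of the path. The step as a whole has a -73.6 kcal/mol reaction energy at B3LYP-D3(BJ)/def2-SVP in the gas phase, in electronic energy, between the minima at the two ends of the path.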